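For the reaction `O=[C:7]=[CH:6]Br.C1C[CH:4]=[CH:1]O1>>O=[C:7]1[C@H:6](Br)[C@@H:1]2OCC[C@H:4]12`, which bonds change between which atoms, and what barrier does the calculation give for the step?

As drawn, from left to right, this step is a [2+2] cycloaddition of a ketene with an alkene to a cyclobutanone.

Two bonds have to be made, C6-C1 and C7-C4, and none breaks outright: C6-C7 drops to a single bond, and C4-C1 drops to a single bond. In the ketene `O=[C:7]=[CH:6]Br`, C7 has a double bond to oxygen and a double bond to C6, and it carries no hydrogen. C6 bears one hydrogen and one bromine atom. The alkene `[CH:4]1=[CH:1]OCC1` is a five-membered ring of one oxygen and four carbons, with its double bond between C4 and C1. C1 bears one hydrogen and the ring oxygen. C4 bears one hydrogen and a ring methylene group. A second methylene group links that one to the ring oxygen, and neither methylene group is among the reacting atoms. The new bonds pair the bromine-bearing carbon C6 with the oxygen-bearing carbon C1, and the carbon C7 of the ketene's carbon-oxygen double bond with C4.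

The product `O=[C:7]1[C@H:4]2CCO[C@H:1]2[C@H:6]1Br` has a new four-membered ring of C7, C6, C1 and C4, fused to the five-membered ring through the C4-C1 bond. C7 is now a ketone carbon between C6 and C4, and its double bond to oxygen stands as drawn in the ketene. C6 keeps its bromine and hydrogen, and the product is drawn with a defined configuration at C6, C1 and C4.

Both barriers are electronic energies in the gas phase, counted from the complex of the two partners, on geometries from B3LYP-D3(BJ)/def2-SVP. From the separated molecules this step's barrier at B3LYP-D3(BJ)/def2-SVP reads 1.2 kcal/mol; they first bind to a complex 5.8 kcal/mol below them, and from that complex the barriers here are counted. Keep basis-set superposition in mind: with a double-zeta basis, partners that sit close use each other's basis functions, so the complex and the saddle point both come out a few kcal/mol too low relative to the separated molecules. 7.0 kcal/mol at B3LYP-D3(BJ)/def2-SVP, 8.3 kcal/mol at B3LYP-D3(BJ)/def2-TZVP: this step's barrier moves by +1.3 kcal/mol between the two. Among the 94 steps of its class computed alike the median move is +1.4 kcal/mol; between +0.7 kcal/mol and +2.1 kcal/mol lie eight of ten: this step lies inside that span. What to allow for on a next step of this class computed alike: 0.7 kcal/mol around the barrier at B3LYP-D3(BJ)/def2-SVP with the class's median added, as in eight of ten or more of these steps. This step's own sum, 8.4 kcal/mol, misses its barrier at B3LYP-D3(BJ)/def2-TZVP by 0.1 kcal/mol: within the allowance; without the median added the miss is 1.3 kcal/mol; this step is one of the 94 steps counted.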